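What could anyone know before a single calculation? The forecaster could see the drawn structures, the bonds that change, the level, the medium and the question asked; it could see no number. The drawing is this: `c1ccc([C:8]#[N+:6][S-:7])cc1.C[C:1]#[C:5]C(F)F>>C[c:1]1[c:8](-c2ccccc2)[n:6][s:7][c:5]1C(F)F`. As drawn, from left to right, this step is a 1,3-dipolar cycloaddition of a nitrile sulfide to an alkyne. Partner A is `[S-:7][N+:6]#[C:8]c1ccccc1`, which bears N6, S7 and C8, and partner B is `C[C:1]#[C:5]C(F)F`, which bears C1 and C5.

Start with what the drawing settles. In partner A, N6 stands between C8 and S7, with a triple bond to C8 and a single bond to S7. S7 carries the negative formal charge and N6 the positive one, while C8 bears the phenyl ring. In partner B, C1 and C5 share a triple bond, C1 bears a methyl group and C5 a difluoromethyl group. C8-C1 forms and S7-C5 forms. The product as drawn holds a five-membered ring. None of this gives a distance or an energy, and a sceptic has to ask for three things the drawing leaves open: how long the two new bonds are at the saddle point, how far the system has travelled by then, and how high the barrier stands.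

The forecaster reasoned that a large sulfur atom should make long bonds to carbon. S7-C5 should therefore stand noticeably longer than C8-C1 at the transition state, and the forecaster guessed a separate length for each. The forecaster pictured both forming bonds as still long at the saddle point. It concluded that the transition state should be early. The forecaster judged partner A to be a reactive, high-energy dipole. It expected the difluoromethyl group to draw electron density away from C5. That pull should ease the step through donation from sulfur to C5, and the forecaster guessed a barrier on those grounds.

Now the distances, which are the easiest thing to check. The optimised structure has C8-C1 measuring 2.36 Å at the transition state. The forecast of 2.25 Å for C8-C1 turned out 0.11 Å too short, which counts as a hit. The sulfur side comes next, where the saddle point shows S7-C5 measuring 2.63 Å. The forecast of 2.45 Å for S7-C5 turned out 0.18 Å too short. A distance means little without a reference, so here is the other end: the path closes with C8-C1 measuring 1.45 Å at the product end of the path and S7-C5 measuring 1.73 Å.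

Lengths of different bonds are awkward to compare, so a second measure is needed. By bond order is meant the Wiberg bond order in the IAO basis, by charge the IAO charge, at B3LYP-D3(BJ)/def2-SVP. The saddle point carries C8-C1 with a bond order of 0.21 at the transition state and S7-C5 with a bond order of 0.24. The two bonds drawn triple in the reactants stand at C8-N6 with a bond order of 2.18 and C1-C5 with a bond order of 2.52. Measured against the whole path, C8-C1 stands at 18% of its change in bond order, and S7-C5 stands at 20% of its change in bond order. At the transition state, S7-C5 and C8-C1 are about equally far along. The blind forecast that the transition state would be early holds: the saddle point is early.

What of the course of the path itself? The path runs in one stage. How much charge has crossed between the partners at that point? Partner A has given up 0.09 e of charge at the transition state, and partner B has taken up 0.09 e of charge at the transition state. And which way do the frontier orbitals lean? The gap from the HOMO of partner A to the LUMO of partner B at B3LYP-D3(BJ)/def2-SVP, 6.0 eV, and the gap from the HOMO of partner B to the LUMO of partner A at B3LYP-D3(BJ)/def2-SVP, 5.9 eV, are about the same.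

Energies need a stated reference before they mean anything: unless something else is named, barriers are counted from the complex of the two partners and given in electronic energy, in the gas phase, at ωB97M-V/def2-TZVP//B3LYP-D3(BJ)/def2-SVP. What does the whole step deliver? The calculation assigns it a -76.4 kcal/mol reaction energy in electronic energy between the minima at the two ends of the path at ωB97M-V/def2-TZVP//B3LYP-D3(BJ)/def2-SVP in the gas phase. Does a continuum medium disturb the barrier? Going from the gas phase to the SMD (solvation model based on density) continuum model of acetonitrile at B3LYP-D3(BJ)/def2-SVP, in electronic energy, moves the barrier, counted from the complex of the two partners, by 0.2 kcal/mol: the two values count as about the same. The other end of the polarity range needs checking too: going from the gas phase to the SMD (solvation model based on density) continuum model of toluene at B3LYP-D3(BJ)/def2-SVP, in electronic energy, moves the barrier, counted from the complex of the two partners, by 0.5 kcal/mol: the two values count as about the same. One question remains, how high the barrier stands and how much that height depends on the method. On the geometries optimised at B3LYP-D3(BJ)/def2-SVP, the saddle point's and those of the minima on both sides, the barrier in electronic energy above the complex of the two partners in the gas phase comes to 18.3 kcal/mol at B3LYP-D3(BJ)/def2-SVP, 20.3 kcal/mol at M06-2X/6-311+G(d,p), 16.9 kcal/mol at PBE0-D3(BJ)/def2-SVP, 21.2 kcal/mol at ωB97X-D/def2-TZVP and 19.0 kcal/mol at ωB97M-V/def2-TZVP. The blind forecast of 14.0 kcal/mol for the barrier in electronic energy above the complex of the two partners at ωB97M-V/def2-TZVP//B3LYP-D3(BJ)/def2-SVP in the gas phase turned out 5.0 kcal/mol too low.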